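Which bonds have to be made and broken in `CC[CH:5]=[N+:2]=[N-:9].CCN(C)[C:4]#[N:3]>>CCN(C)[C:4]1=[N:3][N:9]=[N:2][C@@H:5]1CC`?

C5-C4 and N9-N3 are the two new bonds, and no bond is lost outright: C5-N2 drops to a single bond and C4-N3 drops to a double bond. The step drawn here, read from left to right, is a 1,3-dipolar cycloaddition of a diazo compound to a nitrile.

Take the left side molecule by molecule. The diazo compound `CC[CH:5]=[N+:2]=[N-:9]` has C5 at the carbon end of its diazo unit. C5 carries one hydrogen and an ethyl group and is double-bonded to N2. N2 bears a positive formal charge and is double-bonded to the terminal N9, which bears a negative formal charge. The nitrile `CCN(C)[C:4]#[N:3]` is neutral. Its C4 is triple-bonded to N3 and carries an amino nitrogen with one ethyl group and one methyl group, while N3 has no substituent.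

On the right, the product `CC[C@H:5]1[N:2]=[N:9][N:3]=[C:4]1N(C)CC` is a neutral ring of five atoms, two carbons and three nitrogens, running C4, N3, N9, N2, C5. Both formal charges are gone, and the amino nitrogen stands on C4, which is double-bonded to N3. C5 now has four different neighbours, namely hydrogen, the ethyl group, N2 and C4, and it is drawn as a stereocentre.

The geometries come from B3LYP-D3(BJ)/def2-SVP and stay the same at both levels; by reaction energy is meant the difference between the separate, relaxed molecules of the two sides; all energies are electronic energies in the gas phase.

This step's reaction energy is -26.8 kcal/mol at B3LYP-D3(BJ)/def2-SVP and -29.4 kcal/mol at ωB97M-V/def2-TZVP: a shift of -2.6 kcal/mol.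

Among the 63 steps counted for this class, the median shift is -2.8 kcal/mol, with eight of ten between -4.2 kcal/mol and -0.4 kcal/mol; this step is among those counted and lies inside that span.

On a further step of the class, take 2.8 kcal/mol off its reaction energy at B3LYP-D3(BJ)/def2-SVP to estimate the one at ωB97M-V/def2-TZVP, give or take 2.4 kcal/mol (how far the span above reaches from its median); what the margin covers is the shift's spread among the counted steps, not the error of either level.

Worked on this step, -26.8 kcal/mol less 2.8 kcal/mol makes -29.6 kcal/mol; the calculation at ωB97M-V/def2-TZVP has -29.4 kcal/mol; the difference, 0.2 kcal/mol, is inside the margin.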